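The bonds to be made and broken stand in the reaction as drawn, `CCC[CH2:9][OH:6].C/[N:7]=[CH:4]/c1ccoc1>>CCC[CH:9]=[O:6].C[NH:7][CH2:4]c1ccoc1`: H9-C4 and H6-N7 form, while H9-C9 and O6-H6 break. On the left, the alcohol `CCC[CH2:9][OH:6]` carries a three-carbon chain on C9, and C9 bears O6, with H6 on that oxygen. The imine `C/[N:7]=[CH:4]/c1ccoc1` has a methyl group on N7, and C4 carries a five-membered ring containing oxygen. H9 passes from C9 to C4, and H6 passes from O6 to N7. C9-O6 rises to a double bond, and C4-N7 drops to a single bond. The products are the aldehyde `CCCC=O` and the amine `CNCc1ccoc1`. As drawn, from left to right, this step is an uncatalysed transfer of two hydrogens from an alcohol to an imine.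

The saddle point and the minima on both sides were optimised at B3LYP-D3(BJ)/def2-SVP, and every other level here is a single point on those geometries. How high does the saddle point stand at each level? How far does each single-point barrier lie from the barrier at the geometry's own level? Here the level is B3LYP-D3(BJ)/def2-SVP in the gas phase, energies are told in electronic energy and a barrier is measured from the separated molecules, save where something else is named. For the structures as optimised, the calculation finds a barrier of 20.7 kcal/mol above the separated molecules, in electronic energy at B3LYP-D3(BJ)/def2-SVP in the gas phase. The first single point brings a barrier of 23.1 kcal/mol above the separated molecules, in electronic energy at PBE0-D3(BJ)/def2-TZVP//B3LYP-D3(BJ)/def2-SVP in the gas phase. A further functional then yields a barrier of 27.6 kcal/mol above the separated molecules, in electronic energy at ωB97X-D/6-311+G(d,p)//B3LYP-D3(BJ)/def2-SVP in the gas phase. That same functional with its other basis set comes to a barrier of 28.2 kcal/mol above the separated molecules, in electronic energy at ωB97X-D/def2-TZVP//B3LYP-D3(BJ)/def2-SVP in the gas phase.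

Now the energy of the two sides of the step. The starting point is a -2.6 kcal/mol reaction energy between the separate, relaxed molecules of the two sides, in electronic energy at B3LYP-D3(BJ)/def2-SVP in the gas phase. The first single point assigns the step a -1.7 kcal/mol reaction energy between the separate, relaxed molecules of the two sides, in electronic energy at PBE0-D3(BJ)/def2-TZVP//B3LYP-D3(BJ)/def2-SVP in the gas phase. The second has a -3.2 kcal/mol reaction energy between the separate, relaxed molecules of the two sides, in electronic energy at ωB97X-D/6-311+G(d,p)//B3LYP-D3(BJ)/def2-SVP in the gas phase. The third has a -3.0 kcal/mol reaction energy between the separate, relaxed molecules of the two sides, in electronic energy at ωB97X-D/def2-TZVP//B3LYP-D3(BJ)/def2-SVP in the gas phase.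

That leaves the distance of each single-point barrier from the barrier of the optimisation, taken in the same sequence of levels. For the first pair, from B3LYP-D3(BJ)/def2-SVP to PBE0-D3(BJ)/def2-TZVP//B3LYP-D3(BJ)/def2-SVP the barrier, counted from the separated molecules, rises by 2.4 kcal/mol; both barriers are in electronic energy in the gas phase. Taking the second single point, from B3LYP-D3(BJ)/def2-SVP to ωB97X-D/6-311+G(d,p)//B3LYP-D3(BJ)/def2-SVP the barrier, counted from the separated molecules, rises by 6.9 kcal/mol; both barriers are in electronic energy in the gas phase. With the third, from B3LYP-D3(BJ)/def2-SVP to ωB97X-D/def2-TZVP//B3LYP-D3(BJ)/def2-SVP the barrier, counted from the separated molecules, rises by 7.5 kcal/mol; both barriers are in electronic energy in the gas phase.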